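Here is the reaction on the board for you: `N#CC/[CH:6]=[S+:8]/[O-:4].C[C:1]#[C:3]c1ccoc1>>C[C:1]1=[C:3](c2ccoc2)[O:4][S:8][C@H:6]1CC#N`. The step drawn here, read from left to right, is a 1,3-dipolar cycloaddition of a sulfine (a thiocarbonyl oxide) to an alkyne.

Which bonds have to be made and broken? C6-C1 and O4-C3 are the two bonds that form, and no bond breaks outright as drawn. C6-S8 drops to a single bond, and C1-C3 drops from a triple bond to a double bond. S8-O4 is drawn as a single bond on both sides of the arrow.

What are the two molecules? On the left you have the sulfine. Its C6 carries one hydrogen and a cyanomethyl group, which is a methylene joined to a cyano group, and C6 is double-bonded to S8. S8 bears the formal positive charge and O4 the formal negative charge. Read along the chain C6, S8, O4, and you see that the two outer atoms, C6 and O4, are the ones that take the new bonds.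

And the partner? It is an alkyne. C1 carries a methyl group and C3 carries a furan ring, attached through a ring carbon that is not next to the ring oxygen. Neither alkyne carbon has a hydrogen on it.

Which end goes to which? C6 bonds to the methyl-bearing C1, and O4 bonds to the furan-bearing C3.

What is new on the right? A five-membered ring closes through C1, C3, O4, S8 and C6. S8 and O4 carry no formal charge in it, and C6 is now a stereocentre, drawn with one configuration.

Both barriers are electronic energies in the gas phase, counted from the separated molecules, on geometries from B3LYP-D3(BJ)/def2-SVP. The barrier of this step: 20.7 kcal/mol at B3LYP/def2-SVP; 12.2 kcal/mol at B3LYP-D3(BJ)/def2-SVP; the move, -8.5 kcal/mol. For that change the class's median is -8.9 kcal/mol over 511 steps computed alike; eight of ten lie between -10.6 kcal/mol and -6.8 kcal/mol; this step lies inside that span. For a next step of this class computed alike: add the class's median to the barrier at B3LYP/def2-SVP and allow for 2.1 kcal/mol: so near the sum came to the barrier at B3LYP-D3(BJ)/def2-SVP in eight of ten or more of these steps. This step's own sum, 11.8 kcal/mol, misses its barrier at B3LYP-D3(BJ)/def2-SVP by 0.4 kcal/mol: within the allowance. Oxidised sulfur needs a larger basis than def2-SVP. This step's barrier is better taken from ωB97M-V/def2-TZVP, which on the same geometries gives 22.4 kcal/mol.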